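`C[S@@:6](=[O:8])[CH2:2][CH2:3]C=O>>C[S:6][OH:8].O=C[CH:3]=[CH2:2]`

`COC(=O)c1ccc([CH2:3][CH2:2][S@:6](C)=[O:8])cc1>>COC(=O)c1ccc([CH:3]=[CH2:2])cc1.C[S:6][OH:8]`

One class holds both reactions shown: taken from left to right as drawn, either one is a sulfoxide syn elimination.

Same in both: one molecule on the left-hand side, two on the right-hand side. On the left, S6 carries a methyl group and O8, and S6 is bound to the methylene carbon C2, which is bound to C3; C3 holds H3. One product is common to the two reactions: a methyl group on S6, S6 bound to O8, O8 bound to the former H3. The other product is an alkene with C3 and C2 as its double-bonded carbons, C2 being a methylene end.

Bond changes, once for both: H3-O8 forms, H3-C3 breaks, C2-S6 breaks, and C3-C2 rises to a double bond. The link between S6 and O8 is drawn double on the left and single on the right.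

The one group that differs stands on C3. In the formyl member it is a formyl group, attached through its carbon. In the 4-(methoxycarbonyl)phenyl member it is a benzene ring attached through one ring carbon, with the ester group on the ring carbon opposite, so the ester group stands further off, across the ring from C3. On the left-hand side the varied group sits on C3, an atom whose bonds change, next to C2, with S6 further off. On the right-hand side it sits on C3 of the alkene, and S6 belongs to the other product.

The four numbers rest on the structures optimised at B3LYP-D3(BJ)/def2-SVP, on which the harmonic frequencies are computed at the same level; right-hand side less left-hand side, taken between the separate, relaxed molecules of the two sides: that is either member's reaction energy; the reaction energies compared come from the single level B3LYP-D3(BJ)/def2-SVP, for the gas phase; lower means more negative or less positive, and a lower member is named only where the two differ by more than 1.0 kcal/mol; each free energy is that of ideal gases at 1 atm and 298.15 K; one molecule ends as two in both reactions: translation and rotation are gained at the cost of vibration, a gain of entropy that the free energy counts and the electronic energy does not.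

In electronic energy the reaction energy of the formyl member is 11.4 kcal/mol and that of the 4-(methoxycarbonyl)phenyl member 10.8 kcal/mol; the two differ by 0.6 kcal/mol: too close to call.

For the reaction energy in free energy the calculation returns -3.1 kcal/mol for the formyl member and -4.6 kcal/mol for the 4-(methoxycarbonyl)phenyl member: the 4-(methoxycarbonyl)phenyl member is lower in reaction energy by 1.5 kcal/mol.

Run the 4-(methoxycarbonyl)phenyl member's reaction forwards and the formyl member's backwards, on paper: the energy of that exchange is the 4-(methoxycarbonyl)phenyl member's reaction energy less the formyl member's.

The shifts from electronic energy to free energy are -14.5 kcal/mol (the formyl member) and -15.4 kcal/mol (the 4-(methoxycarbonyl)phenyl member); the difference was -0.6 kcal/mol and becomes -1.5 kcal/mol: a change of 0.9 kcal/mol.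

The count for this class covers 74 pairs built from 69 reactions: a reaction energy shifts by 15.5 kcal/mol in the median, a difference by 0.8 kcal/mol (sizes only); eight in ten differences change by 1.5 kcal/mol at most; 47 pairs can be ranked in electronic energy, and in free energy the ranking is unchanged in 40, reversed in none and lost, as too close, in 7; the pairs counted for the class include this pair.

If a further pair from the class is to be judged, the difference in electronic energy serves as the estimate in free energy, to within 1.5 kcal/mol eight times out of ten; the ranking is kept in 40 of 47 ranked pairs; a difference changes by 0.8 kcal/mol in the median, a reaction energy on its own shifts by 15.5 kcal/mol: at least twice as much; the counts compare one setting with the other and give no verdict on the harmonic treatment.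

This pair: a change of 0.9 kcal/mol in the difference, within the 1.5 kcal/mol that covers eight pairs in ten; the call is too close in electronic energy; in free energy the lower reaction energy belongs to the 4-(methoxycarbonyl)phenyl member.

How often such an estimate holds was counted on some computed cases of the class; for further cases it may hold less often.

B3LYP-D3(BJ)/def2-SVP puts the electronic reaction energies too low: on the same geometries ωB97M-V/def2-TZVP gives +17.4 kcal/mol for the formyl member and +18.3 kcal/mol for the 4-(methoxycarbonyl)phenyl member. In free energy, by the same corrections as above, they become +2.9 kcal/mol for the formyl member and +2.9 kcal/mol for the 4-(methoxycarbonyl)phenyl member, so there the two reaction energies are too close to rank. In free energy each step is therefore uphill, not downhill.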